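`C[CH:8]=[C:6]=O.CC=[C:9]=[O:2]`

Two bonds have to be made: C8-C9 forms and C6-O2 forms. In the same step C8-C6 drops to a single bond, and C9-O2 drops to a single bond as well. The two reactants are two copies of one molecule, `CC=C=O`. One copy, `C[CH:8]=[C:6]=O`, brings C8 and C6. The other copy, `CC=[C:9]=[O:2]`, brings C9 and O2. The product `C/C=C1\OC(=O)[C@H]1C` holds these four atoms in a four-membered ring.

How high is the saddle point of this ring closure, and from where is that height counted? A convention has to be fixed before any energy is named: what follows is electronic energy at ωB97M-V/def2-TZVP on geometries from B3LYP-D3(BJ)/def2-SVP in the gas phase wherever nothing else is named, with each barrier counted from the separated molecules.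

What is the height under that convention? For the approach of the two partners the calculation finds a 17.9 kcal/mol barrier in electronic energy above the separated molecules at ωB97M-V/def2-TZVP//B3LYP-D3(BJ)/def2-SVP in the gas phase.

What if the count starts from the complex that the two partners form on their way to the saddle point? From that starting point the same saddle point stands as a 20.3 kcal/mol barrier in electronic energy above the complex of the two partners at ωB97M-V/def2-TZVP//B3LYP-D3(BJ)/def2-SVP in the gas phase.

How far apart do the two zeros lie at the level of the geometries themselves? There, counted from the complex of the two partners the barrier in electronic energy at B3LYP-D3(BJ)/def2-SVP in the gas phase is 3.4 kcal/mol higher than counted from the separated molecules. Keep basis-set superposition in mind: with a double-zeta basis, partners that sit close use each other's basis functions, so the complex and the saddle point both come out a few kcal/mol too low relative to the separated molecules.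

What do other levels give on the same geometries? Set side by side, with the saddle point and the minima on both sides kept as optimised at B3LYP-D3(BJ)/def2-SVP, the barrier in electronic energy above the separated molecules in the gas phase comes to 17.0 kcal/mol at B3LYP-D3(BJ)/def2-SVP, 17.5 kcal/mol at M06-2X/6-31G(d), 14.1 kcal/mol at PBE0-D3(BJ)/def2-TZVP, 19.0 kcal/mol at ωB97X-D/def2-TZVP and 17.9 kcal/mol at ωB97M-V/def2-TZVP.

How does each of these stand against the geometry's own level? For one of them, in electronic energy in the gas phase, the change from B3LYP-D3(BJ)/def2-SVP to M06-2X/6-31G(d)//B3LYP-D3(BJ)/def2-SVP moves the barrier, counted from the separated molecules, by 0.5 kcal/mol, which counts as about the same. For another, in electronic energy in the gas phase, the change from B3LYP-D3(BJ)/def2-SVP to PBE0-D3(BJ)/def2-TZVP//B3LYP-D3(BJ)/def2-SVP lowers the barrier, counted from the separated molecules, by 2.9 kcal/mol. For a third, in electronic energy in the gas phase, the change from B3LYP-D3(BJ)/def2-SVP to ωB97X-D/def2-TZVP//B3LYP-D3(BJ)/def2-SVP raises the barrier, counted from the separated molecules, by 2.0 kcal/mol.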